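`COc1ccc([C:8]2=[CH:7][CH2:3][C:1](=[O:9])[C@@H:5]2C)cc1`

You have a para-methoxyphenyl group on C8 and a methyl group on C5 in the reaction as drawn: `COc1ccc([C:8]2=[CH:7][CH2:3][C:1](=[O:9])[C@@H:5]2C)cc1>>COc1ccc(/[C:8]([CH:7]=[CH2:3])=[CH:5]\C)cc1.[C-:1]#[O+:9]`. The step drawn here, read from left to right, is a cheletropic loss of carbon monoxide from a cyclic ketone to a diene.

What is the reactant? It is a five-membered cyclic ketone, its ring running from C1 through C3, C7, C8 and C5 back to C1. C1 is the carbonyl carbon, double-bonded to O9. On one side of C1 stands C3, a methylene carbon with two hydrogens. On the other side stands C5, a stereocentre bearing one hydrogen and the methyl group. C5 is bonded to C8, and C8 is joined by the ring double bond to C7, which bears one hydrogen. C8 also carries the aryl ring, whose methoxy group stands para to the point of attachment.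

Which bonds change? C3-C1 breaks and C5-C1 breaks, and these two losses release C1 and O9 from the ring as carbon monoxide. C1-O9, a double bond in the ketone, is a triple bond in carbon monoxide, drawn with a formal negative charge on C1 and a formal positive charge on O9. Within the remaining carbon chain, C3-C7 rises to a double bond, C8-C5 rises to a double bond, and C7-C8 drops to a single bond.

What is new in the diene? C3 is now a terminal methylene carbon, and C5 is no longer a stereocentre. As drawn, the methyl group on C5 and the aryl ring on C8 are cis across C8-C5.

Both barriers are electronic energies in the gas phase, counted from the reactant at its lowest located minimum, on geometries from B3LYP-D3(BJ)/def2-SVP. -1.1 kcal/mol: by so much this step's barrier moves from B3LYP/def2-SVP, 54.9 kcal/mol, to B3LYP-D3(BJ)/def2-SVP, 53.8 kcal/mol. Over 378 steps of the class, computed alike, that change has a median of -1.1 kcal/mol; its middle eight tenths run from -1.8 kcal/mol to -0.6 kcal/mol: this step lies inside that span. In eight of ten or more of these steps the class's median, added to the barrier at B3LYP/def2-SVP, gave the barrier at B3LYP-D3(BJ)/def2-SVP to within 0.7 kcal/mol: on a next step of the class computed alike allow for that much. Held against this step: the sum, 53.8 kcal/mol, lies 0.0 kcal/mol from the barrier at B3LYP-D3(BJ)/def2-SVP, 53.8 kcal/mol: inside the allowance.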